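Start with the groups on and next to the reacting atoms in `COC(=O)C[N+:2](=[CH2:8])[O-:1].N#CC[CH:9]=[CH2:5]>>COC(=O)C[N:2]1[CH2:8][C@@H:9](CC#N)[CH2:5][O:1]1`. The step drawn here, read from left to right, is a 1,3-dipolar cycloaddition of a nitrone to an alkene. What does the nitrone carry? Its nitrogen N2 bears the formal positive charge and O1 the formal negative charge. C8 is an unsubstituted methylene end, double-bonded to N2, and the remaining substituent on N2 is a methylene group linked to a methyl ester group. And the alkene? C5 is its unsubstituted methylene end, while C9 bears one hydrogen and a cyanomethyl group. Which bonds change? The new bond C8-C9 forms between the methylene end of the nitrone and the substituted alkene carbon, and the new bond O1-C5 forms between the oxygen and the other alkene end. C8-N2 drops to a single bond, and C9-C5 drops to a single bond. What is new in the product? It has a saturated ring of five atoms, in which N2 and O1 carry no formal charge and C9 is a stereocentre bearing the cyanomethyl group. The two barriers told here count from the separated molecules; in this class two molecules meet at the saddle point; all at B3LYP-D3(BJ)/def2-SVP in the gas phase, the geometries and harmonic frequencies too. Vibrations keep half a quantum each even at absolute zero: the zero-point energy; its change on the way to the saddle point goes into the barrier. In electronic energy the barrier is 3.5 kcal/mol, with zero-point energy 5.6 kcal/mol: this step's correction comes to +2.1 kcal/mol. The class is counted over 319 steps: their median correction is +1.6 kcal/mol, and four in five of them fall between +1.2 kcal/mol and +1.9 kcal/mol; the step told here lies over that range. With 1.6 kcal/mol added, the electronic barrier met the barrier with zero-point energy within 0.4 kcal/mol in at least four of five counted steps; the same serves for a further step of the class. On this step the rule predicts 5.1 kcal/mol, the calculation finds 5.6 kcal/mol, 0.5 kcal/mol away, outside the margin.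

How often such an estimate holds was counted on some computed cases of the class; for further cases it may hold less often.

With the geometries unchanged, a better level, ωB97M-V/def2-TZVP, gives this step an electronic barrier of 10.5 kcal/mol.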